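The question is how high the barrier of `CO[C:4]1=[CH:6]C[CH:2]=[CH:3]1.FC[CH:8]=[O:9]>>CO[C:4]1=[CH:3][C@H:2]2C[C@@H:6]1[C@@H:8](CF)[O:9]2` is, and which number that word stands for. Two bonds have to be made, C6-C8 and C2-O9. C8 and O9 are the carbon and oxygen of the aldehyde group in the fluorinated partner. C6 and C2 are the two ends of the diene in the five-membered ring, and the methoxy group stands on C4. In the drawn structures, C8-O9 drops to a single bond, C6-C4 drops to a single bond, C3-C2 drops to a single bond, and C4-C3 rises to a double bond. At the transition state the reacting atoms form a ring of six atoms, and the arrangement is endo.

The step drawn here, read from left to right, is a hetero-Diels-Alder reaction of a diene with a heterodienophile.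

How high is this saddle point? How far does its height depend on the kind of energy, on the level and on a surrounding continuum?

To begin with, unless something else is named, an energy here is an electronic energy at ωB97M-V/def2-TZVP on geometries from B3LYP-D3(BJ)/def2-SVP in the gas phase and a barrier is counted from the separated molecules. The starting value for the step is a barrier that comes to 12.4 kcal/mol in electronic energy above the separated molecules at ωB97M-V/def2-TZVP//B3LYP-D3(BJ)/def2-SVP in the gas phase.

Now the kind of energy changes, on the same saddle point. With zero-point energy, the step shows a barrier that comes to 15.4 kcal/mol in electronic energy with zero-point energy above the separated molecules at ωB97M-V/def2-TZVP//B3LYP-D3(BJ)/def2-SVP in the gas phase. The enthalpy of activation is the enthalpy difference between the saddle point and the starting molecules, with zero-point and thermal energy terms included in both. For enthalpy, the calculation finds a barrier that comes to 14.3 kcal/mol in enthalpy above the separated molecules at ωB97M-V/def2-TZVP//B3LYP-D3(BJ)/def2-SVP in the gas phase. The harmonic treatment of free energy gives a barrier that comes to 29.2 kcal/mol in free energy (harmonic, 1 atm) above the separated molecules at ωB97M-V/def2-TZVP//B3LYP-D3(BJ)/def2-SVP in the gas phase. Treating the low modes after Grimme gives a barrier that comes to 29.2 kcal/mol in free energy (low modes after Grimme, 1 atm) above the separated molecules at ωB97M-V/def2-TZVP//B3LYP-D3(BJ)/def2-SVP in the gas phase. On the other standard state, the two treatments give a barrier that comes to 27.3 kcal/mol in free energy (harmonic, 1 M) above the separated molecules at ωB97M-V/def2-TZVP//B3LYP-D3(BJ)/def2-SVP in the gas phase and a barrier that comes to 27.3 kcal/mol in free energy (low modes after Grimme, 1 M) above the separated molecules at ωB97M-V/def2-TZVP//B3LYP-D3(BJ)/def2-SVP in the gas phase.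

Next the geometries stay as they are and the method changes. On the geometries optimised at B3LYP-D3(BJ)/def2-SVP, the saddle point's and those of the minima on both sides, the barrier in electronic energy above the separated molecules in the gas phase comes to 6.8 kcal/mol at B3LYP-D3(BJ)/def2-SVP, 13.3 kcal/mol at B3LYP/6-31G(d), 4.3 kcal/mol at PBE0-D3(BJ)/def2-SVP and 12.4 kcal/mol at ωB97M-V/def2-TZVP. Taken against the method that made the geometries, in electronic energy in the gas phase, the change from B3LYP-D3(BJ)/def2-SVP to B3LYP/6-31G(d)//B3LYP-D3(BJ)/def2-SVP raises the barrier, counted from the separated molecules, by 6.5 kcal/mol. For the remaining comparison, in electronic energy in the gas phase, the change from B3LYP-D3(BJ)/def2-SVP to PBE0-D3(BJ)/def2-SVP//B3LYP-D3(BJ)/def2-SVP lowers the barrier, counted from the separated molecules, by 2.5 kcal/mol.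

What does a surrounding continuum do to the barrier? Going from the gas phase to a conductor-like polarizable continuum model of acetonitrile at B3LYP-D3(BJ)/def2-SVP, in electronic energy, moves the barrier, counted from the separated molecules, by 0.3 kcal/mol: the two values count as about the same. With the second model of that solvent, going from the gas phase to the SMD (solvation model based on density) continuum model of acetonitrile at B3LYP-D3(BJ)/def2-SVP, in electronic energy, raises the barrier, counted from the separated molecules, by 1.3 kcal/mol. For the other solvent, going from the gas phase to a conductor-like polarizable continuum model of toluene at B3LYP-D3(BJ)/def2-SVP, in electronic energy, moves the barrier, counted from the separated molecules, by 0.2 kcal/mol: the two values count as about the same. Under its second model, going from the gas phase to the SMD (solvation model based on density) continuum model of toluene at B3LYP-D3(BJ)/def2-SVP, in electronic energy, raises the barrier, counted from the separated molecules, by 1.1 kcal/mol.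

The path has a reaction energy of -3.9 kcal/mol in electronic energy between the minima at the two ends of the path at B3LYP-D3(BJ)/def2-SVP in the gas phase.

The step shows a reaction energy of -7.4 kcal/mol in electronic energy between the minima at the two ends of the path at ωB97M-V/def2-TZVP//B3LYP-D3(BJ)/def2-SVP in the gas phase.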